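`c1ccc(-c2c[cH:11][cH:10][cH:6][c:7]2[O:5][CH2:1][CH:4]=[CH2:8])nc1`

Question: for this rearrangement, how high is the barrier at each level of theory on one set of optimised structures, and how far does the number differ from level to level?

In the reactant, C7 of the benzene ring carries O5, and O5 carries the allyl chain, with the methylene C1, then C4, then the terminal C8. One ring carbon next to C7 bears a pyridyl group; the other, C6, bears hydrogen. The step as drawn is `c1ccc(-c2c[cH:11][cH:10][cH:6][c:7]2[O:5][CH2:1][CH:4]=[CH2:8])nc1>>C1=C(c2ccccn2)[C:7](=[O:5])[C@H:6]([CH2:8][CH:4]=[CH2:1])[CH:10]=[CH:11]1`. The step drawn here, read from left to right, is a Claisen-type [3,3]-sigmatropic rearrangement of an allyl vinyl or allyl aryl ether, sulfide or amine.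

As drawn, one bond forms and one breaks: C6-C8 forms and O5-C1 breaks. C7-O5 rises to a double bond, C1-C4 rises to a double bond and C4-C8 drops to a single bond. Inside the former benzene ring, C6-C7 and C6-C10 each drop to a single bond and C10-C11 rises to a double bond. The product is a ketone at C7, with hydrogen and the allyl chain both on C6. At the saddle point, six of the eight labelled atoms form a ring in the shape of a boat, and a bond that changes lies outside it.

What does this step cost, and what separates its two ends? How far do those numbers differ from level to level? The saddle point and the minima on both sides were optimised at B3LYP-D3(BJ)/def2-SVP; every other level is a single point on those geometries. Here the level is B3LYP-D3(BJ)/def2-SVP in the gas phase, energies are told in electronic energy and a barrier is measured from the reactant at its lowest located minimum, save where something else is named. The calculation finds a barrier of 34.5 kcal/mol above the reactant at its lowest located minimum, in electronic energy at B3LYP-D3(BJ)/def2-SVP in the gas phase. For the two ends of the step it gives a reaction energy of 8.2 kcal/mol between the reactant and the product, each at its lowest located minimum, in electronic energy at B3LYP-D3(BJ)/def2-SVP in the gas phase.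

Now take the dispersion term away and keep the basis set. This single point yields a barrier of 38.4 kcal/mol above the reactant at its lowest located minimum, in electronic energy at B3LYP/def2-SVP//B3LYP-D3(BJ)/def2-SVP in the gas phase. Beside it stands a reaction energy of 8.4 kcal/mol between the reactant and the product, each at its lowest located minimum, in electronic energy at B3LYP/def2-SVP//B3LYP-D3(BJ)/def2-SVP in the gas phase. At B3LYP-D3(BJ)/def2-SVP, in electronic energy, the D3(BJ) dispersion term lowers the barrier, counted from the reactant at its lowest located minimum, by 3.9 kcal/mol.

Next comes the other basis set, with the dispersion term kept. Here the saddle point lies at a barrier of 32.9 kcal/mol above the reactant at its lowest located minimum, in electronic energy at B3LYP-D3(BJ)/6-31G(d)//B3LYP-D3(BJ)/def2-SVP in the gas phase. The two ends are separated by a reaction energy of 7.4 kcal/mol between the reactant and the product, each at its lowest located minimum, in electronic energy at B3LYP-D3(BJ)/6-31G(d)//B3LYP-D3(BJ)/def2-SVP in the gas phase. From B3LYP-D3(BJ)/def2-SVP to B3LYP-D3(BJ)/6-31G(d)//B3LYP-D3(BJ)/def2-SVP the barrier, counted from the reactant at its lowest located minimum, falls by 1.6 kcal/mol; both barriers are in electronic energy in the gas phase.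

The same basis set with the dispersion term taken away has a barrier of 36.9 kcal/mol above the reactant at its lowest located minimum, in electronic energy at B3LYP/6-31G(d)//B3LYP-D3(BJ)/def2-SVP in the gas phase. Its counterpart for the two ends is a reaction energy of 7.6 kcal/mol between the reactant and the product, each at its lowest located minimum, in electronic energy at B3LYP/6-31G(d)//B3LYP-D3(BJ)/def2-SVP in the gas phase. From B3LYP-D3(BJ)/def2-SVP to B3LYP/6-31G(d)//B3LYP-D3(BJ)/def2-SVP the barrier, counted from the reactant at its lowest located minimum, rises by 2.4 kcal/mol; both barriers are in electronic energy in the gas phase.

The remaining single point uses another functional and another basis set, and it yields a barrier of 43.1 kcal/mol above the reactant at its lowest located minimum, in electronic energy at ωB97M-V/def2-TZVP//B3LYP-D3(BJ)/def2-SVP in the gas phase. For the two ends it gives a reaction energy of 8.2 kcal/mol between the reactant and the product, each at its lowest located minimum, in electronic energy at ωB97M-V/def2-TZVP//B3LYP-D3(BJ)/def2-SVP in the gas phase. From B3LYP-D3(BJ)/def2-SVP to ωB97M-V/def2-TZVP//B3LYP-D3(BJ)/def2-SVP the barrier, counted from the reactant at its lowest located minimum, rises by 8.6 kcal/mol; both barriers are in electronic energy in the gas phase.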